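`Cl[CH2:1][C:6]([CH:7]=[N+:3]=[N-:9])=[O:8]`

C1-C7 has to form, C1-C6 has to break and C7-N3 has to break. Those three are the skeleton change of this step, written out in full as `Cl[CH2:1][C:6]([CH:7]=[N+:3]=[N-:9])=[O:8]>>[N:9]#[N:3].Cl[CH2:1][CH:7]=[C:6]=[O:8]`. Reading the reactant `[N-:9]=[N+:3]=[CH:7][C:6](=[O:8])[CH2:1]Cl` along its chain: the chlorine is bonded to the methylene carbon C1, C1 is bonded to the carbonyl carbon C6, C6 carries O8 and is bonded to C7, and C7 carries one hydrogen and the nitrogen N3, with N9 at the end of the chain. N3 has the positive formal charge and N9 the negative one.

On the product side stand `[N:9]#[N:3]` and `[O:8]=[C:6]=[CH:7][CH2:1]Cl`. So the chloromethyl group has to move from C6 over to the neighbouring carbon C7, and the two nitrogens have to leave as a molecule of their own. Note what that does to each carbon. C6 loses C1 and ends with only C7 and O8 as neighbours. C7 loses N3 and gains C1, so it swaps one neighbour for another. C6-C7 rises to a double bond. N3-N9 is drawn double in the reactant and triple in the free molecule.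

What is open? Where on the path does the transition state lie? How high is it? Do the bonds change together or one after the other? And does the path run through one stage or through several, with something in between the loss of the nitrogens and the shift of C1?

Conventions to keep straight: barriers are counted from the minimum at the reactant end of the path; unless something else is named they are given in electronic energy, in the gas phase, at B3LYP-D3(BJ)/def2-SVP. Also, by bond order is meant the Wiberg bond order in the IAO basis.

Now along the path, from the reactant end. Three distances are the ones to watch throughout: the bond to the nitrogen, and the two contacts of C1 with C6 and with C7. Looking at these three on the climb, at 25% of the stretch of the path in which the bonds change the electronic energy at B3LYP-D3(BJ)/def2-SVP in the gas phase is 46.3 kcal/mol above the minimum at the reactant end of the path, with C1-C7 at 2.35 Å (bond order 0.07), C1-C6 at 1.57 Å (0.88), C7-N3 at 1.94 Å (0.48).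

Next, the top of the climb. Where is it? The transition state comes at 41% of the stretch of the path in which the bonds change, and judged by how far the bond changes have come, the transition state is central. The calculation has a barrier of 49.0 kcal/mol in electronic energy above the minimum at the reactant end of the path at B3LYP-D3(BJ)/def2-SVP in the gas phase for this step. Right beside it stands the computed value, a barrier of 38.0 kcal/mol in electronic energy above the minimum at the reactant end of the path at ωB97M-V/def2-TZVP//B3LYP-D3(BJ)/def2-SVP in the gas phase.

Which of the three bonds stands where at that top? Take the nitrogen bond against each of the two bonds at C1, then those two against each other. At the transition state, C7-N3 is further along than C1-C6, and at the transition state, C1-C7 is less advanced than C7-N3. For the pair at C1, at the transition state, C1-C6 and C1-C7 are about equally far along.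

Past the top, look again at what still ties N3 to C7, and at how C1 stands between its two carbons. At 51% of the stretch of the path in which the bonds change the electronic energy at B3LYP-D3(BJ)/def2-SVP in the gas phase is 47.7 kcal/mol above the minimum at the reactant end of the path, with C1-C7 at 2.10 Å (bond order 0.32), C1-C6 at 1.70 Å (0.63), C7-N3 at 2.37 Å (0.10).

That leaves the sequence of the changes over the full path, so the nitrogen bond comes up again. Along the path C7-N3 changes before C1-C7, and C7-N3 is half changed at 18% of the stretch of the path in which the bonds change. Then the two bonds at C1: C1-C7 is half changed at 65% of that stretch, and C1-C6 is half changed at 59% of that stretch. On the question of stages, the path runs in one stage.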